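The moving part in both drawings is one single bond joining two aromatic rings. First up is `COc1cc(C(=O)c2c[n:9][n:8](-[c:6]3[c:3]([Cl:1])ccc[cH:7]3)[c:2]2[NH2:5])cc(OC)c1OC`, case A, turning about N8-C6. Next to it sits `NC([c:10]1sc(-c2ccnc(N)n2)[n:12][c:13]1-[c:16]1[c:15]([Cl:11])cc(Cl)c[cH:18]1)=[O:17]`, case B, turning about C13-C16. The origin of both energies and geometries is OrbMol v2 (a neural network potential). Both put a five-membered ring on one end of the axis and a benzene ring on the other. In each the step is a biaryl-type turn through the plane. The differences start at the axis itself: in case A it leaves its five-membered ring from a nitrogen, N8, while in case B it leaves from a carbon, C13, in a ring holding one sulfur and one nitrogen. Case B also has a second chlorine on its benzene ring, opposite the axis.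

Case A first. Around N8-C6 of case A, C3 bears a chlorine, C7 bears a hydrogen, C2 bears an amino group and N9 is bare. Going through the plane brings C2 of case A past C7 and N9 past C3. The twist of one ring against the other of case A moves from about 65° through 9° in the transition state to about 70°. The torsion C2-N8-C6-C3 of case A is 170° in the transition state. For the contacts, H5 sits on the amino nitrogen and H7 on C7. At the saddle point, where C2 of case A meets C7, H5···H7 is down to 1.77 Å. Where N9 of case A passes C3, the nearest approach is N9···Cl1 at 2.81 Å. Two geometry checks finish this molecule. N8-C6 of case A goes from 1.42 Å in the first minimum to 1.43 Å in the transition structure and to 1.42 Å in the second minimum. At the transition state the angle N9-N8-C6 of case A comes to 119°; it is 120° in the first minimum and 120° in the second minimum.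

Same walk for case B. Of the four atoms beside the axis of case B, N12 is bare, C10 bears an acyl carbon, C18 bears a hydrogen and C15 bears a chlorine. That acyl carbon belongs to an amide, with O17 as its oxygen, and H18 sits on C18. Going through the plane brings C10 of case B past C18 and N12 past C15. The twist about C13-C16 of case B moves from about 70° through 1° at the saddle to about 70°. At the transition state the dihedral angle C10-C13-C16-C15 of case B comes to -177°. Where C10 of case B passes C18, the nearest approach is O17···H18 at 2.21 Å. At the saddle point, where N12 of case B meets C15, N12···Cl11 is down to 2.87 Å. C13-C16 of case B is 1.48 Å in the first minimum, 1.49 Å at the saddle and 1.48 Å in the second minimum. The angle C10-C13-C16 of case B is 126° in the first minimum, 128° in the transition structure and 126° in the second minimum.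

Time for the energies. Gas-phase electronic energy is meant, measured from the starting minimum. Case A faces a 13.8 kcal/mol barrier for case A, and the other path runs through a saddle point 8.0 kcal/mol above the start for case B. A single starting conformer stands behind each barrier. The end of case A lies at 0.1 kcal/mol against the start, which counts as level. End minus start of case B comes to 0.4 kcal/mol, and the two count as level. Side by side, the comparison reads like this. Case A has the higher barrier, 5.8 kcal/mol above that of case B. A caveat on that gap, given the ketone and three methoxy groups on one drawing and the amino-bearing six-membered ring with two nitrogens on the other. The molecules differ in more than the groups beside the axis. A second caveat concerns the paths themselves. Each molecule has one computed saddle point here, and others may exist. One last note on where these values come from. The potential was built to copy ωB97M-V with def2-TZVPD.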